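What has to happen to the bonds in `C[C@@H:4]1[O:5][CH2:3][CH2:1]1>>C[CH:4]=[O:5].[CH2:3]=[CH2:1]`, and what barrier does the calculation give for it?

Two bonds have to break, C4-C1 and C3-O5, while C1-C3 and C4-O5 each rise to a double bond. A carbon-carbon bond breaks, a carbon-oxygen bond breaks, a carbon-carbon single bond becomes a double bond and a carbon-oxygen single bond becomes a double bond: this step and the other members of its class, steps that start from one molecule, taken from two public data sets and computed anew, share this pattern of bonds. The sorting looks at the changing bonds and at which of them share an atom, at nothing beyond in the molecule; the members hold up to 9 non-hydrogen atoms.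

The reactant is an oxetane, a four-membered ring of three carbons and one oxygen, carrying one methyl group. Read round the ring, C4 is bonded to O5, O5 to C3, C3 to C1, and C1 back to C4. C4 is the stereocentre of the molecule: besides its two ring bonds it bears the methyl group and one hydrogen. C3 and C1 are methylene carbons, each with two hydrogens, and O5 is an ether oxygen bonded to those two ring carbons, C3 and C4. The two bonds that break lie on opposite edges of the ring. The products are acetaldehyde, in which C4 now carries a double bond to O5 along with the methyl group and its hydrogen, and ethylene, in which C1 and C3 share a double bond.

Barriers from the minimum at the reactant end of the path, in electronic energy, in the gas phase, on geometries optimised at B3LYP-D3(BJ)/def2-SVP. This step's barrier is 65.0 kcal/mol at B3LYP/def2-SVP and 64.6 kcal/mol at B3LYP-D3(BJ)/def2-SVP: it moves by -0.4 kcal/mol. The class's own record, 99 steps computed alike: a median move of -0.5 kcal/mol, eight of ten from -0.8 kcal/mol to -0.2 kcal/mol: this step lies inside that span. The barrier at B3LYP-D3(BJ)/def2-SVP of a next step computed alike is estimated by its barrier at B3LYP/def2-SVP with the class's median added, give or take 0.3 kcal/mol: of the steps counted, eight of ten or more bear that out. This step itself: 65.0 kcal/mol at B3LYP/def2-SVP against 64.6 kcal/mol at B3LYP-D3(BJ)/def2-SVP, 0.4 kcal/mol apart; with the median added 64.5 kcal/mol, 0.1 kcal/mol apart: within the allowance. This step is one of the 99 steps counted.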